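`C[S@:9](=[O:7])[C@:1]1(C#N)CCC[CH2:3]1`

What can be said before any number? Only what the drawing shows. The reactant holds a five-membered carbon ring. C1 carries the cyano group and the sulfur S9, and S9 bears a methyl group and the oxygen O7. C3 is the ring neighbour of C1 and carries H3. The step as drawn is `C[S@:9](=[O:7])[C@:1]1(C#N)CCC[CH2:3]1>>C[S:9][OH:7].N#C[C:1]1=[CH:3]CCC1`. H3-O7 forms, H3-C3 and C1-S9 break, S9-O7 drops to a single bond, and C3-C1 rises to a double bond. As drawn, from left to right, this step is a sulfoxide syn elimination.

What might one infer from these structures alone? The forecaster reasoned that the cyano group would delocalise the negative charge building on C1 during cleavage of C1-S9. That help should trim the barrier. The forecaster judged that the new bonds would roughly compensate for the lost ones, and that conjugation of the new double bond with the cyano group would tilt the balance mildly toward the products.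

Before any energy can answer this, its terms must be fixed: here the level is ωB97M-V/def2-TZVP//B3LYP-D3(BJ)/def2-SVP in the gas phase, energies are told in electronic energy and a barrier is measured from the reactant at its lowest located minimum, save where something else is named. How high is the climb to the saddle point? The calculation finds a barrier of 31.5 kcal/mol in electronic energy above the reactant at its lowest located minimum at ωB97M-V/def2-TZVP//B3LYP-D3(BJ)/def2-SVP in the gas phase. The blind forecast of 27.0 kcal/mol for the barrier in electronic energy above the reactant at its lowest located minimum at ωB97M-V/def2-TZVP//B3LYP-D3(BJ)/def2-SVP in the gas phase came out 4.5 kcal/mol too low.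

A careful reader asks next about the zero of that count. The path has a starting minimum of its own, and a barrier can be counted from there too. That count comes to a barrier of 31.5 kcal/mol in electronic energy above the minimum at the reactant end of the path at ωB97M-V/def2-TZVP//B3LYP-D3(BJ)/def2-SVP in the gas phase.

How much of the figure belongs to the method? The structures can stay as they are while the energy method changes: keeping the structures of the saddle point and of the minima on both sides as B3LYP-D3(BJ)/def2-SVP gave them, the barrier in electronic energy above the reactant at its lowest located minimum in the gas phase is 17.1 kcal/mol at B3LYP-D3(BJ)/def2-SVP, 24.0 kcal/mol at B3LYP-D3(BJ)/def2-TZVP, 29.5 kcal/mol at M06-2X/def2-TZVP and 31.5 kcal/mol at ωB97M-V/def2-TZVP. Each shift needs stating against the level that supplied the geometries. Set against B3LYP-D3(BJ)/def2-SVP, B3LYP-D3(BJ)/def2-TZVP//B3LYP-D3(BJ)/def2-SVP raises the barrier, counted from the reactant at its lowest located minimum, by 6.9 kcal/mol; both barriers are in electronic energy in the gas phase. The second comparison takes another functional: set against B3LYP-D3(BJ)/def2-SVP, M06-2X/def2-TZVP//B3LYP-D3(BJ)/def2-SVP raises the barrier, counted from the reactant at its lowest located minimum, by 12.4 kcal/mol; both barriers are in electronic energy in the gas phase.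

Where does the step lead? The path closes with an 8.5 kcal/mol reaction energy in electronic energy between the minima at the two ends of the path at ωB97M-V/def2-TZVP//B3LYP-D3(BJ)/def2-SVP in the gas phase. Its ends also show a -1.4 kcal/mol reaction energy in electronic energy between the minima at the two ends of the path at B3LYP-D3(BJ)/def2-SVP in the gas phase. The separated molecules show a 15.0 kcal/mol reaction energy in electronic energy between the separate, relaxed molecules of the two sides at ωB97M-V/def2-TZVP//B3LYP-D3(BJ)/def2-SVP in the gas phase. The blind forecast of -4.0 kcal/mol for the reaction energy in electronic energy between the separate, relaxed molecules of the two sides at ωB97M-V/def2-TZVP//B3LYP-D3(BJ)/def2-SVP in the gas phase came out 19.0 kcal/mol too low.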